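When this diazo compound meets this alkyne, does anything separate the two ways the pair can line up?

The diazo partner is `COC(=O)[C:9](C)=[N+:1]=[N-:8]`. C9 carries the ester group and a methyl group and is doubly bonded to N1, and N1 is doubly bonded to the end atom N8. The alkyne is `C[C:6]#[C:3]c1ccoc1`, with a methyl group on C6 and a furan ring on C3. The two ends of the diazo unit, C9 and N8, each bond to one alkyne carbon, and a new ring of five atoms closes. No atom leaves: each product holds every atom of both partners. The alkyne has two different ends, though, so it can go on in two orientations.

Path 1 runs `COC(=O)[C:9](C)=[N+:1]=[N-:8].C[C:6]#[C:3]c1ccoc1>>COC(=O)[C@@:9]1(C)[N:1]=[N:8][C:3](c2ccoc2)=[C:6]1C`. Here C9-C6 forms and N8-C3 forms. The methyl-bearing alkyne carbon ends up on C9, and the furan ring stands on the carbon next to N8, giving `COC(=O)[C@@]1(C)N=NC(c2ccoc2)=C1C`.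

Path 2 runs `COC(=O)[C:9](C)=[N+:1]=[N-:8].C[C:6]#[C:3]c1ccoc1>>COC(=O)[C@@:9]1(C)[N:1]=[N:8][C:6](C)=[C:3]1c1ccoc1`. The alkyne has swapped ends: C9-C3 forms and N8-C6 forms. Now the furan-bearing carbon is the one on C9, and the methyl group stands on the carbon next to N8, giving `COC(=O)[C@@]1(C)N=NC(C)=C1c1ccoc1`.

The two products are isomers. Each ring holds a nitrogen-nitrogen double bond and a carbon-carbon double bond, and C9 in each has four neighbours, none of them hydrogen. On either path C9-N1 drops to a single bond, and the triple bond between C3 and C6 ends as a double bond.

Three things are open. How far have the new bonds come at each transition state? How high is each barrier, counted from the one shared starting pair? Do the two products differ in energy? Wherever bond change comes up below, bond orders are Wiberg bond orders in the IAO basis, at B3LYP-D3(BJ)/def2-SVP.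

The two transition states share an outline: the reacting atoms form a ring of five atoms, and the carbonyl group on C9 is s-trans, with its oxygen on the side of its bond to C9 away from the double bond C9-N1. Start with C6 heading for C9: the optimised structure has 2.29 Å for C9-C6 and 2.23 Å for N8-C3 at the transition state of path 1. Now turn the alkyne round, with C3 heading for C9, and the calculation finds 2.34 Å for C9-C3 and 2.13 Å for N8-C6 at the transition state of path 2.

These two geometries lead straight to the energies. Unless something else is named, an energy here is an electronic energy at ωB97M-V/def2-TZVP on geometries from B3LYP-D3(BJ)/def2-SVP in the gas phase and a barrier is counted from the separated molecules. In the calculation, the barrier in electronic energy above the separated molecules at ωB97M-V/def2-TZVP//B3LYP-D3(BJ)/def2-SVP in the gas phase on path 2, 19.6 kcal/mol, and that on path 1, 19.6 kcal/mol, are about the same. As for the gap, the barrier in electronic energy above the separated molecules at ωB97M-V/def2-TZVP//B3LYP-D3(BJ)/def2-SVP in the gas phase of path 1 and that of path 2 lie 0.0 kcal/mol apart, which counts as about the same. On the choice between the two orientations, path 2 and path 1 lie too close to name a winner.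

What, then, can be said of the two transition states side by side? Measured by bond change, the two paths are about the same in the mean share of their change in bond order that the two forming bonds have made and the synchronicity, all at the transition state. Where do they stand along their paths? The transition state is early in both paths. And how do the two new bonds of path 2 stand against each other? N8-C6 and C9-C3 are about equally far along at the transition state of path 2.

That leaves the two ring products and the third question. Turning to them, the reaction energy in electronic energy between the separate, relaxed molecules of the two sides at ωB97M-V/def2-TZVP//B3LYP-D3(BJ)/def2-SVP in the gas phase on path 1, -49.3 kcal/mol, is higher than that on path 2, -50.9 kcal/mol. One further pair of barriers comes from the geometry calculation itself: the barrier in electronic energy above the separated molecules at B3LYP-D3(BJ)/def2-SVP in the gas phase on path 2, 15.4 kcal/mol, and that on path 1, 15.5 kcal/mol, are about the same.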